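On both sides of this step every bond, every ring and every label stay the same, and only the way two rings face each other changes. The molecule is `c1c(-c2cn3[c:4]([c:3](-[c:5]4[cH:1]ccc[c:10]4[O:8]C)[n:7]c3cc2)-[c:9]2cc(-c3ccccc3)cc[cH:6]2)csc1`, and the moving part is the bond C5-C3. The step is the passage of two linked aromatic rings through a common plane. C5 belongs to a benzene ring, and C3 belongs to the five-membered ring of a fused bicycle with a nitrogen at its bridgehead. Both geometries and energies were computed with a neural network potential named OrbMol v2. A model answer now reads the drawing atom by atom. Of the four atoms beside the axis, C4 bears an aryl ring, N7 is bare, C10 bears a methoxy group and C1 bears a hydrogen. Going through the plane brings C10 past N7 and C1 past C4.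

The forecaster judged that the moving ring began clearly twisted, which eased crowding between C1 and the neighbouring aryl and kept the methoxy oxygen away from the lone pair of N7. The aryl on C4 was pictured as strongly turned too, lying roughly face to face with the moving ring for some weak attraction, while conjugation pulled towards flatness and argued against a full right angle. In the flat form the forecaster saw the oxygen on C10 pointing at N7, with two lone pairs repelling, although the outward angles of a five-membered ring opened the gap. The hydrogen on C1 pushed into the aryl on C4, which could answer by turning its face to that hydrogen while the bonds at C3 and C5 splayed outward. The methoxy methyl was judged harmless, pointing away from the crowding in the ring plane. The bill was lone pair repulsion, one hydrogen contact and lost stacking, partly repaid by gained conjugation, and the forecaster settled on a moderate cost and no locked axis.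

The calculation comes next. The potential stands in for ωB97M-V/def2-TZVPD. How far does the ring travel on its way through the plane? The twist about C5-C3 moves from about 85° in the starting form to 0° at the top of the barrier and to about 60° in the final form. The guess for the twist at the start, 50°, lay about 35° too narrow. The torsion C10-C5-C3-C4 measures 180° at the top of the barrier, and in the starting form the angle C5-C3-C4 is 127°, at the top of the barrier 127°, in the final form 126°. The group joined through C4-C9 turns as well. Which contacts mark the path? Where C10 passes N7, the nearest approach is O8···N7 at 2.65 Å. At the top of the barrier, where C1 meets C4, H1···C9 is down to 2.31 Å.

What does the passage cost? The measure is gas-phase electronic energy, from the starting minimum. The computation finds a barrier of 6.2 kcal/mol. The path started from one initial conformer. For the barrier the forecast was 6.0 kcal/mol, 0.2 kcal/mol too low. How do the two ends compare? The end minus the start is 0.5 kcal/mol, too little to call one the lower. Only this passage was computed, not the one that brings C10 past C4.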